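`Fc1ccc([N:1]=[N+:7]=[N-:6])cc1.CO[C:9]#[C:3]C`

What happens to the barrier and to the transition state when the group on C9 of the alkyne is changed from hydroxymethyl to methoxy?

The azide `[N-]=[N+]=Nc1ccc(F)cc1` is the same in both reactions. The alkyne is `CC#COC` in the methoxy member and `CC#CCO` in the hydroxymethyl member. The two labelled reactions are `Fc1ccc([N:1]=[N+:7]=[N-:6])cc1.CO[C:9]#[C:3]C>>CO[c:9]1[n:6][n:7][n:1](-c2ccc(F)cc2)[c:3]1C` and `Fc1ccc([N:1]=[N+:7]=[N-:6])cc1.C[C:3]#[C:9]CO>>C[c:3]1[n:1](-c2ccc(F)cc2)[n:7][n:6][c:9]1CO`.

Two bonds form. N1, the nitrogen that bears the fluorophenyl ring, joins C3 to give N1-C3, and N6, the terminal nitrogen of the azide, joins C9 to give N6-C9. A ring of five atoms closes, with C3, C9, N1, N7 and N6 in it.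

The group that varies sits directly on an atom that gains a bond, C9. In the methoxy member C9 is bonded to an oxygen atom, and in the hydroxymethyl member to a methylene carbon. C3 stands next to C9 and carries a methyl group in both members.

This leaves several questions. How high is the barrier in each member? Do the members differ at the bond on C9 at the transition state, and at the bond on C3? Where does each reaction end?

Barriers are counted from the complex of the two partners; unless something else is named they are given in electronic energy, in the gas phase, at ωB97M-V/def2-TZVP//B3LYP-D3(BJ)/def2-SVP. For the barrier itself, going from the hydroxymethyl member to the methoxy member raises the barrier in electronic energy above the complex of the two partners at ωB97M-V/def2-TZVP//B3LYP-D3(BJ)/def2-SVP in the gas phase by 2.9 kcal/mol, from 25.4 kcal/mol to 28.3 kcal/mol.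

Turn now to the transition state of each member. By bond order is meant the Wiberg bond order in the IAO basis, at B3LYP-D3(BJ)/def2-SVP. The group stands on C9. The next bond to ask about is N6-C9. In the calculation, N6-C9 at the transition state of the hydroxymethyl member, 2.11 Å, is shorter than that bond at the transition state of the methoxy member, 2.15 Å.

What of N1-C3, on the carbon with the methyl group, and of the progress of the two new bonds and how evenly they change? The two members are about the same in the N1-C3 distance, the mean share of their change in bond order that the two forming bonds have made and the synchronicity, all at the transition state.

How do the two new bonds stand against each other inside one member? Taken member by member, N6-C9 at the transition state of the methoxy member, 2.15 Å, is shorter than N1-C3, 2.31 Å, and N6-C9 at the transition state of the hydroxymethyl member, 2.11 Å, is shorter than N1-C3, 2.30 Å. As for the place of the saddle point on the path, the transition state is early in both members.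

Now the end of the path, the ring with its three nitrogen atoms in a row: the reaction energy in electronic energy between the minima at the two ends of the path at ωB97M-V/def2-TZVP//B3LYP-D3(BJ)/def2-SVP in the gas phase for the methoxy member, -74.4 kcal/mol, is lower than that for the hydroxymethyl member, -65.6 kcal/mol.

A second pair of barriers remains for comparison. The calculation has a barrier of 23.6 kcal/mol in electronic energy above the complex of the two partners at B3LYP-D3(BJ)/def2-SVP in the gas phase for the methoxy member. Beside it stands a barrier of 21.6 kcal/mol in electronic energy above the complex of the two partners at B3LYP-D3(BJ)/def2-SVP in the gas phase for the hydroxymethyl member.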